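`CC1([CH2:7][N:1](C)[CH2:5][CH3:4])OO1`

Let's begin at the nitrogen, because everything on the board hangs from it. N1 carries three carbon groups: a methyl group, an ethyl group and a methylene, C7. In the ethyl group, C5 is the carbon on nitrogen and C4 is the terminal methyl carbon. The carbon next to C7 on the far side has no hydrogen. It carries a methyl group and belongs to a three-membered ring with two oxygen atoms. We mark one hydrogen on C7 as H7 and one hydrogen on C4 as H4.

Now we write the whole step out: `CC1([CH2:7][N:1](C)[CH2:5][CH3:4])OO1>>CC1(/[CH:7]=[N:1]/C)OO1.[CH2:4]=[CH2:5].[H][H]`.

Reading across the arrow, one bond forms, H7-H4. Three bonds break: C4-H4, C5-N1 and C7-H7. C5-C4 rises to a double bond, and so does C7-N1. One molecule becomes three: ethylene, dihydrogen and an imine that keeps the three-membered ring. At the transition state the reacting atoms H4, C4, C5, N1, C7 and H7 form a ring of six atoms.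

What would one expect from these structures alone? The forecaster pictured a retro-ene-type process in which one hydrogen accepts the other. It reasoned that a hydrogen would have no second lobe for receiving one partner while giving to another. That mismatch should push the barrier above that of an ordinary retro-ene step. The products were expected to be high in energy, and the forecaster concluded that the transition state would lie late, close to the products.

The two hydrogens were not expected to behave alike. The forecaster argued that C7-H7 should lengthen early because the nitrogen lone pair next to C7 would help it. H4 would be a plain hydrogen on a methyl group. C5-N1 was thought to lengthen only once ethylene character had started to build in C5-C4. That would require H4 to be well on its way. The path would then run in two stages through its single transition state: the hydrogens would pair with C7-H7 leading, and ethylene would leave afterwards.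

Now we turn to the calculation and walk the path from the reactant end. What follows is electronic energy at B3LYP-D3(BJ)/def2-SVP in the gas phase wherever nothing else is named, with each barrier counted from the minimum at the reactant end of the path. By bond order is meant the Wiberg bond order in the IAO basis.

The thing to watch on the board is the pair of hydrogens, set against the bonds that tie them to carbon, with the bond to nitrogen alongside. We stop where all four can be read at once. At 50% of the stretch of the path in which the bonds change the electronic energy at B3LYP-D3(BJ)/def2-SVP in the gas phase is 83.1 kcal/mol above the minimum at the reactant end of the path, with H7-H4 at 0.98 Å (bond order 0.43), C4-H4 at 1.45 Å (0.45), C5-N1 at 2.20 Å (0.42), C7-H7 at 1.50 Å (0.41).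

Which changes run side by side? We take the two bonds that carry the hydrogens away from carbon. C7-H7 is half changed at 48% of the stretch of the path in which the bonds change, and C4-H4 is half changed at 49% of that stretch. Along the path C7-H7 and C4-H4 change together.

The nitrogen side comes next. C5-N1 is half changed at 46% of the stretch of the path in which the bonds change. The blind forecast that C7-H7 would change before C5-N1 along the path stays open: the calculation does not settle it. On the shape of the path, the forecast that the path would run in two stages does not hold: the path has a single stage.

Where on this stretch is the saddle point? The transition state comes at 56% of the stretch of the path in which the bonds change. At the transition state, C4-H4, C5-N1 and C7-H7 are about equally far along. The blind forecast that the transition state would be late holds: judged by how far the bond changes have come, the transition state is late.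

And how high is that saddle point? The climb comes out as a barrier of 84.1 kcal/mol in electronic energy above the minimum at the reactant end of the path at B3LYP-D3(BJ)/def2-SVP in the gas phase. Alongside it stands a barrier of 91.4 kcal/mol in electronic energy above the minimum at the reactant end of the path at ωB97M-V/def2-TZVP//B3LYP-D3(BJ)/def2-SVP in the gas phase. The blind forecast of 70.0 kcal/mol for the barrier in electronic energy above the minimum at the reactant end of the path at B3LYP-D3(BJ)/def2-SVP in the gas phase lies 14.1 kcal/mol under the calculated value.

We go on past the crest, to the last place on the stretch, and read the same four bonds again. At 99% of the stretch of the path in which the bonds change the electronic energy at B3LYP-D3(BJ)/def2-SVP in the gas phase is 70.3 kcal/mol above the minimum at the reactant end of the path, with H7-H4 at 0.76 Å (bond order 0.93), C4-H4 at 2.02 Å (0.05), C5-N1 at 2.42 Å (0.07), C7-H7 at 2.25 Å (0.02).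

At 99% of that stretch the path is not yet at its end: the energy there lies 20.7 kcal/mol above the minimum at the product end of the path. For the whole step the calculation gives a reaction energy of 49.6 kcal/mol in electronic energy between the minima at the two ends of the path at B3LYP-D3(BJ)/def2-SVP in the gas phase.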